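The question is how high the barrier of the drawn step lies and how long its two forming bonds are at the saddle point.

The drawn reaction is `N(S(c1cc2c(cccc2)cc1)(=O)=O)(CCOC)C[C@H]1CN(C[C:5]#[CH:6])CCC1.Fc1ccc(C[N:4]=[N+:9]=[N-:7])cc1>>O=S(=O)(c1ccc2c(cccc2)c1)N(CCOC)C[C@H]1CN(C[c:5]2[n:7][n:9][n:4]([cH:6]2)Cc2ccc(F)cc2)CCC1`. As drawn, the step is a cycloaddition of an azide to a terminal alkyne that gives the 1,4-triazole. In the substrate, the alkyne carbons are C5 and C6. C6 is the terminal carbon and bears hydrogen, while C5 bears a methylene joined to a ring nitrogen. In the fluorobenzyl azide, N4 bears the benzylic methylene, N9 is the central nitrogen and N7 is the end nitrogen. In the product, C6-N4 and C5-N7 are new bonds. The new ring of the product has five members, two carbons and three nitrogens.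

The forecaster saw the structures, the bonds that change, the method and what was asked, but no number. It reasoned that the alkyne was essentially unactivated and that the propargylic amine nitrogen would withdraw only weakly through its methylene. It thought the methylene of the fluorobenzyl group would insulate the azide, so neither partner should gain much polar assistance. It argued that the main cost would come from bending the azide and the alkyne out of linearity. It expected the barrier to be typical of simple alkyl azides with simple alkynes. The forecaster expected dispersion contacts at the transition state to lower that barrier, since the naphthyl sulfonamide and the fluorobenzyl ring could fold toward each other. It argued that a strongly exothermic step should have an early transition state with both forming bonds long. It expected only mild asynchrony. It reasoned that C6-N4 would be slightly more advanced because C6 carried only hydrogen and N4 was the more electron-rich azide end. It expected C5-N7 at the substituted carbon to be slightly less advanced.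

For the energies, barriers count from the isolated molecules, in gas-phase electronic energy. Both energies and geometries are those of OrbMol v2, which is a neural network potential. The potential stands in for ωB97M-V with def2-TZVPD. Energies and geometries both carry a correction from a small network trained on related steps at the potential's target DFT level. The calculation gives a 16.6 kcal/mol barrier. The blind forecast of 18.0 kcal/mol for the barrier was 1.4 kcal/mol too high. For the whole step there is a -83.1 kcal/mol reaction energy, between the separated, relaxed molecules of both sides. The new ring carries C6-N4 at 1.35 Å at the path's end and C5-N7 at 1.36 Å at the path's end. The barrier belongs to one initial conformer.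

Now the saddle point itself. GFN2-xTB supplied the Wiberg bond orders and the charges. The alkyne carbons show a bond order of 2.59 for C6-C5 at the transition state, and the azide nitrogens show a bond order of 1.47 for N4-N9 beside a bond order of 2.07 for N9-N7. The two forming bonds have a bond order of 0.25 for C6-N4 and a bond order of 0.27 for C5-N7. Their distances come next, and the optimised structure shows C6-N4 measuring 2.15 Å at the saddle. The forecast of 2.17 Å for C6-N4 lay 0.02 Å too long. For the other new bond, the same structure has C5-N7 measuring 2.14 Å at the saddle. The forecast of 2.24 Å for C5-N7 was 0.10 Å too long.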